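The forecaster could see only the drawn structures, the list of bonds that change, the level of theory and the medium; no length, no energy and no bond order of the calculation was available to it. The reactant `O=CC1C[O:3][CH2:7]1` is a four-membered ring in which C7 stands between the ring oxygen O3 and the ring carbon that bears the aldehyde group. C7 carries two hydrogen atoms, H7a and H7b. In the step `O=CC1C[O:3][CH2:7]1>>[H][H].O=C[C@H]1C[O+:3]=[C-:7]1` the bond C7-H7a breaks, the bond C7-H7b breaks, and the bond H7a-H7b forms, so that a hydrogen molecule leaves. C7, H7a and H7b make up a ring of three atoms at the transition state. In the product `O=C[C@H]1C[O+:3]=[C-:7]1` C7 keeps two neighbours and is drawn with a negative formal charge, next to a positive one on O3.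

The forecaster reasoned that the removal of two hydrogens from one carbon should be costly, since two strong bonds to carbon would have to be largely given up before the new bond between the hydrogens could pay anything back. It reasoned that a lone pair on O3 could donate into the empty orbital left on C7, and that this should bring the barrier below that of a plain hydrocarbon. The forecaster thought the small ring would work against this help. The aldehyde group was expected to have no direct part at C7. The forecaster argued that a strongly endothermic step should have a late transition state. It therefore expected C7-H7b to be considerably stretched there, and it expected H7a-H7b to be already close to the distance in the free hydrogen molecule.

The geometry comes first. At the start the calculation gives a C7-H7a distance of 1.11 Å at the reactant end of the path and a C7-H7b distance of 1.10 Å. The saddle point shows lengths of 0.98 Å for H7a-H7b and 1.87 Å for C7-H7a and 1.26 Å for C7-H7b at the transition state, and the path ends with an H7a-H7b distance of 0.76 Å at the product end of the path. For the electronic side of the picture, charges are IAO charges and bond orders are Wiberg bond orders in the IAO basis. The calculation finds a C7-H7a bond order of 0.46 at the transition state, a C7-H7b bond order of 0.59 and an H7a-H7b bond order of 0.36. The bond to the ring oxygen takes part as well, with an O3-C7 bond order of 1.23. As a measure of overall progress, the three forming and breaking bonds have made 43% of their change in bond order on average. According to the calculation, the path has a single stage.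

The energies need a convention: barriers are counted from the minimum at the reactant end of the path; unless something else is named they are given in electronic energy, in the gas phase, at B3LYP-D3(BJ)/def2-SVP. The calculation gives a reaction energy of 76.5 kcal/mol in electronic energy between the minima at the two ends of the path at B3LYP-D3(BJ)/def2-SVP in the gas phase. With three functionals applied to one geometry, the same saddle point gives a barrier in electronic energy above the minimum at the reactant end of the path in the gas phase of 92.8 kcal/mol at M06-2X/def2-TZVP, 90.1 kcal/mol at ωB97M-V/def2-TZVP and 85.5 kcal/mol at B3LYP-D3(BJ)/def2-SVP.

The guesses can now be taken one at a time. On the height of the climb, the blind forecast of 85.0 kcal/mol for the barrier in electronic energy above the minimum at the reactant end of the path at B3LYP-D3(BJ)/def2-SVP in the gas phase came out 0.5 kcal/mol too low, which counts as a hit. On the new bond between the hydrogens, the blind forecast of 1.00 Å for H7a-H7b at the transition state came out 0.02 Å too long, which counts as a hit. On the bond from carbon to H7b, the forecast of 1.55 Å for C7-H7b came out 0.29 Å too long. On the place of the saddle point along the path, the blind forecast that the transition state would be late does not hold: the transition state is central.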